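On seeing the two structures, the forecaster pictured a six-membered ring short of electrons, and an alkyne that would donate into it. What has to be known at the outset is what is drawn. The step as drawn is `C[c:9]1[n:6][n:5][cH:1][n:8][n:7]1.c1csc([C:4]#[CH:2])c1>>C[C@:9]12[N:6]=[N:5][C@H:1]([N:8]=[N:7]1)[CH:2]=[C:4]2c1cccs1`. As drawn, from left to right, this step is a Diels-Alder reaction of an azine with an alkyne. Partner A is `C[c:9]1[n:6][n:5][cH:1][n:8][n:7]1`, which bears C1, N5, N6, N7, N8 and C9, and partner B is `[CH:2]#[C:4]c1cccs1`, which bears C2 and C4.

What can be read off the drawing? C1 carries a hydrogen and C9 a methyl group, and both sit in a six-membered ring with N5, N6, N7 and N8. On the alkyne, C2 is the terminal carbon and C4 bears the thiophene ring. Two bonds form, C9-C4 and C1-C2. In the product, N6-N5 and N7-N8 are drawn as double bonds, and C4-C2 has dropped from a triple to a double bond.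

Which ends of the two molecules would pair up, and how tightly? The forecaster reasoned that the thiophene ring would push density toward C2, making that terminal carbon the nucleophilic end. C4 should be the less reactive end. The bare carbon C1, between two nitrogens, should be the most electrophilic site on the ring. The methyl group on C9 should donate weakly. The natural pairing would be C1 with C2. The forecaster expected that bond to be clearly shorter at the transition state than C9-C4. The methyl group and the aryl ring should each raise the barrier slightly, while the donor power of the thiophene should offset part of that. The forecaster judged that a strongly exothermic step with partly made bonds would have a central transition state.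

Three things now have to be settled: the height of the climb, the two lengths, and the position of the saddle point. The level is ωB97M-V/def2-TZVP//B3LYP-D3(BJ)/def2-SVP in the gas phase, the energies are given in enthalpy and a barrier is counted from the complex of the two partners, unless something else is named. The height comes at several levels, and the comparison needs all of them. On the geometries optimised at B3LYP-D3(BJ)/def2-SVP, the saddle point's and those of the minima on both sides, the barrier in enthalpy above the complex of the two partners in the gas phase comes to 19.2 kcal/mol at B3LYP-D3(BJ)/def2-SVP, 19.9 kcal/mol at B3LYP/6-31G(d), 17.4 kcal/mol at B3LYP-D3(BJ)/6-31G(d), 23.7 kcal/mol at ωB97X-D/6-311+G(d,p) and 23.8 kcal/mol at ωB97M-V/def2-TZVP. The blind forecast of 21.0 kcal/mol for the barrier in enthalpy above the complex of the two partners at ωB97M-V/def2-TZVP//B3LYP-D3(BJ)/def2-SVP in the gas phase proved 2.8 kcal/mol too low.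

And the far end of the path? The step has a -31.4 kcal/mol reaction energy at ωB97M-V/def2-TZVP//B3LYP-D3(BJ)/def2-SVP in the gas phase, in enthalpy, between the minima at the two ends of the path.

Is the saddle point a genuine one? The optimised structure has a single imaginary frequency of 471i cm-1. What, then, are its dimensions? Start with the bond at the bare ring carbon, where the calculation places C1-C2 at 1.95 Å at the transition state. The forecast of 2.15 Å for C1-C2 proved 0.20 Å too long. The bond at the methyl-bearing carbon comes next, with C9-C4 at 2.58 Å. The forecast of 2.50 Å for C9-C4 proved 0.08 Å too short, which counts as a hit. For scale, the adduct has C9-C4 at 1.51 Å at the product end of the path and C1-C2 at 1.48 Å.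

What does it cost to bring the two molecules into these shapes? Partner A needs 18.0 kcal/mol of electronic energy to distort partner A into its transition-state shape at B3LYP-D3(BJ)/def2-SVP in the gas phase. Partner B needs 10.2 kcal/mol of electronic energy to distort partner B into its transition-state shape at B3LYP-D3(BJ)/def2-SVP in the gas phase. Against these costs stands an electronic interaction energy of -16.1 kcal/mol between the two distorted partners at the transition state at B3LYP-D3(BJ)/def2-SVP in the gas phase.

Lengths alone leave one question open, and answering it takes a measure of bonding. The bond orders are of Wiberg's kind, in the IAO basis and the charges are IAO charges, at B3LYP-D3(BJ)/def2-SVP. Inside the ring, the saddle point carries a bond order of 1.57 for N7-N8 at the transition state and a bond order of 1.57 for N6-N5. The alkyne carbons show a bond order of 2.37 for C4-C2. What of the two new bonds? C1-C2 has made 43% of its change in bond order, and C9-C4 has made 16% of its change in bond order. The two forming bonds have made 29% of their change in bond order on average. The blind forecast that the transition state would be central does not hold: the saddle point is early.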